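`CC(C)(C)OC(=O)[CH:3]=[N+:6]=[N-:4].[CH:5]#[CH:9]`

Five atoms carry all the bond changes at the saddle point, and they close into a ring there: C3, N6 and N4 from the diazo compound, C5 and C9 from the alkyne. The whole step is `CC(C)(C)OC(=O)[CH:3]=[N+:6]=[N-:4].[CH:5]#[CH:9]>>CC(C)(C)OC(=O)[C@@H:3]1[N:6]=[N:4][CH:9]=[CH:5]1`. The diazo ester `CC(C)(C)OC(=O)[CH:3]=[N+:6]=[N-:4]` has C3 bearing the tert-butyl ester group and one hydrogen, then N6 with the formal positive charge, then terminal N4 with the negative one. The partner is plain acetylene, `[CH:5]#[CH:9]`. Two bonds form: C3-C5 is a new bond and N4-C9 is a new bond. Inside the alkyne, C5-C9 goes from triple as drawn to double as drawn. C3-N6 drops to a single bond. The product `CC(C)(C)OC(=O)[C@@H:3]1[N:6]=[N:4][CH:9]=[CH:5]1` is a five-membered heterocycle in which C3 still holds its hydrogen and the ester. At the saddle point, the ester carbonyl group is turned s-trans to the reacting C3-N6 double bond.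

Note to self on the set-up: the saddle point and the minima on both sides were optimised at B3LYP-D3(BJ)/def2-SVP, and every other level named below is a single point on those structures.

Questions to keep open while reading on. How high is the barrier at the geometry's own level? What does each change of level do to it? How wide apart do the reaction energies lie?

Convention before any energy: what follows is electronic energy at B3LYP-D3(BJ)/def2-SVP in the gas phase wherever nothing else is named, with each barrier counted from the separated molecules.

Shifts come before the barriers, starting with the other levels that share the name of the geometry's functional. To begin, in electronic energy in the gas phase, the change from B3LYP-D3(BJ)/def2-SVP to B3LYP/6-31G(d)//B3LYP-D3(BJ)/def2-SVP raises the barrier, counted from the separated molecules, by 3.6 kcal/mol (this shift includes the effect of dropping the dispersion correction). Next, in electronic energy in the gas phase, the change from B3LYP-D3(BJ)/def2-SVP to B3LYP-D3(BJ)/def2-TZVP//B3LYP-D3(BJ)/def2-SVP raises the barrier, counted from the separated molecules, by 2.4 kcal/mol. Then the two range-separated names: in electronic energy in the gas phase, the change from B3LYP-D3(BJ)/def2-SVP to ωB97M-V/def2-TZVP//B3LYP-D3(BJ)/def2-SVP raises the barrier, counted from the separated molecules, by 3.6 kcal/mol. For the other one, in electronic energy in the gas phase, the change from B3LYP-D3(BJ)/def2-SVP to ωB97X-D/def2-TZVP//B3LYP-D3(BJ)/def2-SVP raises the barrier, counted from the separated molecules, by 5.5 kcal/mol.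

Now the barriers themselves: with the saddle point and the minima on both sides kept as optimised at B3LYP-D3(BJ)/def2-SVP, the barrier in electronic energy above the separated molecules in the gas phase comes to 14.5 kcal/mol at B3LYP-D3(BJ)/def2-SVP, 18.1 kcal/mol at B3LYP/6-31G(d), 16.9 kcal/mol at B3LYP-D3(BJ)/def2-TZVP, 13.5 kcal/mol at PBE0-D3(BJ)/def2-SVP, 18.2 kcal/mol at ωB97M-V/def2-TZVP and 20.1 kcal/mol at ωB97X-D/def2-TZVP.

Reaction energies get their own paragraph. The geometry's own level yields a -46.7 kcal/mol reaction energy in electronic energy between the separate, relaxed molecules of the two sides at B3LYP-D3(BJ)/def2-SVP in the gas phase. The single point beside it comes out as a -46.5 kcal/mol reaction energy in electronic energy between the separate, relaxed molecules of the two sides at B3LYP/6-31G(d)//B3LYP-D3(BJ)/def2-SVP in the gas phase. With the triple-zeta set I find a -41.6 kcal/mol reaction energy in electronic energy between the separate, relaxed molecules of the two sides at B3LYP-D3(BJ)/def2-TZVP//B3LYP-D3(BJ)/def2-SVP in the gas phase. The next level has a -55.4 kcal/mol reaction energy in electronic energy between the separate, relaxed molecules of the two sides at PBE0-D3(BJ)/def2-SVP//B3LYP-D3(BJ)/def2-SVP in the gas phase. Then comes a -48.7 kcal/mol reaction energy in electronic energy between the separate, relaxed molecules of the two sides at ωB97M-V/def2-TZVP//B3LYP-D3(BJ)/def2-SVP in the gas phase. The final entry is a -47.6 kcal/mol reaction energy in electronic energy between the separate, relaxed molecules of the two sides at ωB97X-D/def2-TZVP//B3LYP-D3(BJ)/def2-SVP in the gas phase.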